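`[CH:7]#[N+:3][NH-:4].CCOC(=O)[C:1]#[CH:8]`

I can see that C7-C1 and N4-C8 have to be made in `[CH:7]#[N+:3][NH-:4].CCOC(=O)[C:1]#[CH:8]>>CCOC(=O)[c:1]1[cH:7][n:3][nH:4][cH:8]1`, but which bonds have to be broken, and what barrier does the step have?

The step drawn here, read from left to right, is a 1,3-dipolar cycloaddition of a nitrile imine to an alkyne.

Take the two molecules one at a time. The nitrile imine `[CH:7]#[N+:3][NH-:4]` is a chain of three heavy atoms: C7, N3 and N4 in a row. C7 carries one hydrogen and is joined to N3 by a triple bond. N3 carries the formal positive charge and is joined by a single bond to N4, which carries one hydrogen and the formal negative charge. The alkyne `[CH:8]#[C:1]C(=O)OCC` has a triple bond between C1 and C8. C8 carries one hydrogen, and C1 carries the ethyl ester group, attached through its carbonyl carbon.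

Two bonds form, each joining an end of the chain to an end of the alkyne. C7-C1 is one new bond, linking the carbon end of the chain to the alkyne carbon with the ester group. N4-C8 is the other new bond, linking the nitrogen end of the chain to the alkyne carbon with the hydrogen. Your second question has a plain answer as drawn: no bond breaks outright. C7-N3 and C1-C8 remain as links between the same atoms, each drawn as a triple bond on the left of the arrow and as a ring bond on the right. In `CCOC(=O)c1cn[nH]c1` the new feature is a five-membered ring, closed by the two new bonds, and the formal charges are gone.

The geometries come from B3LYP-D3(BJ)/def2-SVP; the barriers, electronic energies in the gas phase, count from the separated molecules. From B3LYP-D3(BJ)/def2-SVP to B3LYP-D3(BJ)/def2-TZVP this step's barrier goes from 2.7 kcal/mol to 4.8 kcal/mol: by +2.1 kcal/mol. The 103 steps of its class computed alike show +2.5 kcal/mol in the median for that change, eight of ten between +2.0 kcal/mol and +3.6 kcal/mol: this step lies inside that span. The barrier at B3LYP-D3(BJ)/def2-SVP with the class's median added came within 1.1 kcal/mol of the barrier at B3LYP-D3(BJ)/def2-TZVP in eight of ten or more of these steps: allow for as much on a next step of the class. On this step itself 2.7 kcal/mol with the median added gives 5.2 kcal/mol, 0.4 kcal/mol from the 4.8 kcal/mol at B3LYP-D3(BJ)/def2-TZVP: within that allowance.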